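Let us put the ethyl case on the board: `CC[C:5](C)=[N+:9]=[N-:1].FC[C:3]#[CH:8]>>CC[C@@:5]1(C)[N:9]=[N:1][CH:8]=[C:3]1CF`. On C5, the diazo carbon, we see a methyl group and the ethyl group. The alkyne `[CH:8]#[C:3]CF` carries a fluoromethyl group on C3 and a hydrogen on C8. Two bonds form, C5-C3 and N1-C8, and closing them makes a five-membered ring with N9 and N1 side by side. In the same step C5-N9 drops to a single bond and C3-C8 drops to a double bond. Now we make one change: the ethyl group on C5 becomes an acetyl group, which gives `CC(=O)C(C)=[N+]=[N-]`, and the alkyne stays as it is. The change sits directly on an atom that takes on a new bond.

What should this swap do to the barrier? The forecaster reasoned that ethyl would act as a plain donor and would raise the filled frontier orbital of the diazo compound. The forecaster expected the acetyl group to conjugate its carbonyl with the diazo unit, and that would stabilize the reactant and lower its filled orbital. The forecaster argued that this delocalization would have to be surrendered as C5 pyramidalized, at a larger distortion cost. It concluded that the ethyl member would have the lower barrier. The forecaster guessed the size of that margin as well, from what replacing a conjugating carbonyl with a simple alkyl group would typically do.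

Here we need energies, and what follows is electronic energy at ωB97M-V/def2-TZVP on geometries from B3LYP-D3(BJ)/def2-SVP in the gas phase, with each barrier counted from the separated molecules, wherever nothing else is named. The blind forecast that the ethyl member would have the lower barrier holds: the barrier in electronic energy above the separated molecules at ωB97M-V/def2-TZVP//B3LYP-D3(BJ)/def2-SVP in the gas phase for the ethyl member, 11.2 kcal/mol, is lower than that for the acetyl member, 15.3 kcal/mol. As for the margin, the blind forecast of 5.0 kcal/mol for the gap by which the ethyl member would lie below the other, both barriers taken in electronic energy above the separated molecules at ωB97M-V/def2-TZVP//B3LYP-D3(BJ)/def2-SVP in the gas phase, came out 0.9 kcal/mol too large, which counts as a hit. Stated from one member to the other, in the calculation the barrier in electronic energy above the separated molecules at ωB97M-V/def2-TZVP//B3LYP-D3(BJ)/def2-SVP in the gas phase of the acetyl member lies 4.1 kcal/mol above that of the ethyl member.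

Now let us walk through the two transition states. At each, the reacting atoms form a ring of five atoms, and the acetyl member has the s-trans arrangement. For what comes next, by bond order is meant the Wiberg bond order in the IAO basis, by charge the IAO charge, at B3LYP-D3(BJ)/def2-SVP. Where do the two saddle points sit along the path? The transition state is early in both members.

We begin at the atom that carries the changed group, with the C5-C3 bond. The ethyl member shows C5-C3 measuring 2.34 Å at the transition state of the ethyl member, and the acetyl member shows C5-C3 measuring 2.31 Å at the transition state of the acetyl member. Then we cross to the other new bond. N1-C8 at the transition state of the acetyl member, 2.16 Å, is shorter than that bond at the transition state of the ethyl member, 2.25 Å. How evenly do the two bonds come along in each member? C5-C3 and N1-C8 are about equally far along at the transition state of the ethyl member, and N1-C8 and C5-C3 are about equally far along at the transition state of the acetyl member.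

We can also read the charges on the reacting atoms, beginning on the carbon with the changed group. The charge on C5 at the transition state of the ethyl member, 0.02 e, is more positive than that at the transition state of the acetyl member, -0.01 e. At the terminal nitrogen of the diazo unit, the charge on N1 at the transition state of the ethyl member, -0.10 e, is more negative than that at the transition state of the acetyl member, -0.06 e. At the alkyne carbon that meets it, the charge on C8 at the transition state of the ethyl member, -0.22 e, and that at the transition state of the acetyl member, -0.22 e, are about the same.

Where does the step end? The product is `CC[C@@:5]1(C)[N:9]=[N:1][CH:8]=[C:3]1CF` in the ethyl case and `CC(=O)[C@@:5]1(C)[N:9]=[N:1][CH:8]=[C:3]1CF` in the acetyl case, each a five-membered ring with a quaternary C5. The reaction energy in electronic energy between the separate, relaxed molecules of the two sides at ωB97M-V/def2-TZVP//B3LYP-D3(BJ)/def2-SVP in the gas phase for the acetyl member, -52.0 kcal/mol, is higher than that for the ethyl member, -62.3 kcal/mol.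

Does the barrier go along with the N1-C8 distance at the transition state in this pair?

In this pair the lower barrier in electronic energy above the separated molecules at ωB97M-V/def2-TZVP//B3LYP-D3(BJ)/def2-SVP in the gas phase goes with the longer N1-C8 distance at the transition state.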